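Two bonds change as drawn in `O=C[c:3]1ccc[c:1]([O:10][CH2:5][CH:8]=[CH2:7])[cH:6]1>>O=C[C:3]1=CC=C[C:1](=[O:10])[C@H:6]1[CH2:7][CH:8]=[CH2:5]`: C6-C7 forms and O10-C5 breaks. The reactant is an allyl aryl ether whose benzene ring also carries an aldehyde group; the product is a cyclohexadienone with the allyl group on a ring carbon between the ketone carbon and the carbon bearing the aldehyde group.

In the order reactant end of the path, transition state, product end, the bonds that change have these Wiberg orders (IAO basis, at B3LYP-D3(BJ)/def2-SVP): C6-C7 0.00, 0.35, 0.93; O10-C5 0.94, 0.26, 0.00; C1-O10 1.07, 1.46, 1.80; C5-C8 1.02, 1.53, 1.97; C6-C1 1.40, 1.19, 0.96; C8-C7 1.97, 1.43, 1.03; C3-C6 1.35, 1.22, 1.01. O10-C5 links the ether oxygen to the methylene carbon of the allyl group, and C6-C7 joins a ring carbon to the terminal alkene carbon; of the bonds that form or break, O10-C5, which breaks, has come furthest at the transition state, 72% of its change in bond order, and C6-C7, which forms, least, 37%. The synchronicity at the transition state is 0.68: it is counted only over the bonds that form or break (C6-C7 and O10-C5), not over those that only change their order, and 1 would mean that all of them have gone through the same share of their change in bond order.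

The IAO charges on the labelled atoms, at B3LYP-D3(BJ)/def2-SVP, in e, again at the reactant end of the path, the transition state and the product end: C6 -0.18, -0.16, -0.16; C1 0.21, 0.28, 0.35; O10 -0.33, -0.45, -0.41; C5 -0.04, -0.15, -0.29; C8 -0.14, -0.16, -0.12; C7 -0.28, -0.19, -0.22; C3 -0.05, -0.05, -0.02. O10 is the ether oxygen on the ring and becomes the ketone oxygen of the product, while C5 is the methylene carbon next to it and ends as the terminal alkene carbon of the allyl group; on the way to the transition state O10 and C5 have become more negative by 0.12 e and 0.11 e: the two largest such shifts among the labelled atoms. Of the whole shift in charge on the labelled atoms about half lies before the transition state. Added up over the changing bonds that end at one atom, the Wiberg orders at the reactant end of the path, at the transition state and at the product end come to: O10 (O10-C5 and C1-O10): 2.01, 1.72, 1.80, at the transition state neither lowest nor highest by as much as 0.10; C5 (O10-C5 and C5-C8): 1.96, 1.79, 1.97, lowest at the transition state.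

For this migration of the allyl group from oxygen to ring carbon, through a boat-shaped ring of six atoms at the transition state, the calculation gives a barrier of 43.5 kcal/mol in electronic energy above the reactant at its lowest located minimum at ωB97M-V/def2-TZVP//B3LYP-D3(BJ)/def2-SVP in the gas phase.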